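Which bonds have to be made and broken in `C[N+:3](=[CH2:7])[N-:8]C(=O)C(F)(F)F.CCOC[C:9]#[CH:6]>>CCOC[C:9]1=[CH:6][N:8](C(=O)C(F)(F)F)[N:3](C)[CH2:7]1`, and what barrier does this step carry?

The step drawn here, read from left to right, is a 1,3-dipolar cycloaddition of an azomethine imine to an alkyne.

Two new bonds have to be made, C7-C9 and N8-C6, and each joins one end of the azomethine imine to one end of the alkyne. Among the bonds of the starting molecules, none is lost entirely: C7-N3 drops to a single bond, and C9-C6, a triple bond in the alkyne, becomes a double bond. The azomethine imine `[CH2:7]=[N+:3](C)[N-:8]C(=O)C(F)(F)F` is a chain of three atoms, C7, N3 and N8. C7 is a methylene end, double-bonded to N3. N3 carries the formal positive charge and a methyl group. N8 carries the formal negative charge and a trifluoroacetyl group. The alkyne `[CH:6]#[C:9]COCC` has C6 as its terminal carbon, bearing one hydrogen, and C9 as its inner carbon, bearing an ethoxymethyl group. The product `CCOC[C:9]1=[CH:6][N:8](C(=O)C(F)(F)F)[N:3](C)[CH2:7]1` has no formal charges and holds a new five-membered ring of N3, N8, C6, C9 and C7. N8 now bears the trifluoroacetyl group, N3 and C6. C9 bears the ethoxymethyl group, C6 and C7, and C7 stands in the ring as a methylene between N3 and C9.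

Both barriers count from the separated molecules, at B3LYP-D3(BJ)/def2-SVP in the gas phase, with geometries and harmonic frequencies of that level; in this class two molecules meet at the saddle point. Zero-point energy is what a molecule's vibrations keep at absolute zero; a barrier takes in its change from starting point to saddle point. The electronic barrier of this step, 5.3 kcal/mol, becomes 6.5 kcal/mol with zero-point energy: the correction amounts to +1.2 kcal/mol. Four in five corrections among 392 counted steps of this class fall between +0.7 kcal/mol and +1.4 kcal/mol; the median is +1.0 kcal/mol; the step told here lies inside that range. A margin of 0.4 kcal/mol around the electronic barrier plus 1.0 kcal/mol took in at least four in five of these steps: keep it for a further step. This step's own sum, 6.3 kcal/mol, misses the computed 6.5 kcal/mol by 0.2 kcal/mol: inside the margin.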